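As drawn in `C[O:4]/[CH:5]=N\C[CH:3]=[O:7]>>C[O:4][CH:3]1CN=[CH:5][O:7]1`, C5 carries the methoxy oxygen O4, a hydrogen and a double bond to the chain nitrogen, while C3 is an aldehyde carbon, with a hydrogen and a double bond to O7, joined to that nitrogen through a methylene group. A class here gathers steps in which the same bonds change; in this step two carbon-oxygen bonds form, a carbon-oxygen bond breaks and a carbon-oxygen double bond becomes a single bond; its fellow members are steps that start from one molecule, from two public data sets, recomputed here. Membership goes by the changing bonds and by which of them share an atom, not by what else the molecule bears; the largest member has 10 non-hydrogen atoms. The reactant is one open chain in which C3 and C5 stand three bonds apart, linked by the methylene carbon and the nitrogen. O4 has the methyl carbon and C5 as its neighbours, and O7 has C3 alone. No atom carries a formal charge in either structure, and the two structures are isomers. The C5-O4 bond breaks and the new C3-O4 bond forms, carrying the methoxy group from C5 to C3. The new C5-O7 bond forms in the same step, and C3-O7 drops to a single bond. At the saddle point the reacting atoms C3, O4, C5 and O7 form a ring of four atoms. The product `C[O:4][CH:3]1CN=[CH:5][O:7]1` holds a new ring of five atoms: O7, C5, the nitrogen, the methylene carbon and C3. In it C3 bears the methoxy group beside O7, and C5 bears O7 in place of the methoxy group. Barriers from the minimum at the reactant end of the path, in electronic energy, in the gas phase, on geometries optimised at B3LYP-D3(BJ)/def2-SVP. This step's barrier is 65.8 kcal/mol at B3LYP/def2-SVP and 65.1 kcal/mol at B3LYP-D3(BJ)/def2-SVP: it moves by -0.7 kcal/mol. In its class, 72 steps computed alike, the same change comes to -0.2 kcal/mol in the median and to between -0.8 kcal/mol and +0.4 kcal/mol in eight of ten: this step lies inside that span. In the median the class hardly moves, by -0.2 kcal/mol: what matters is the allowance; take the barrier at B3LYP/def2-SVP of a next step computed alike and add the median of its class; the barrier at B3LYP-D3(BJ)/def2-SVP should lie within 0.6 kcal/mol of that: the sum lay that near in eight of ten or more of the steps counted. Taken as it is, this step's barrier at B3LYP/def2-SVP misses the one at B3LYP-D3(BJ)/def2-SVP by 0.7 kcal/mol; adding the median gives 65.6 kcal/mol and leaves 0.5 kcal/mol: within the allowance. This step is one of the 72 steps counted.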